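In the reaction as drawn, `CCC[CH-:2][N+:8](C)(C)[CH2:3][CH3:5]>>CCC[CH2:2][N:8](C)C.[CH2:3]=[CH2:5]`, N8 carries the formal positive charge and four carbon substituents: two methyl groups, an ethyl group bound through C3, and C2. C2, directly beside it, carries the formal negative charge, a propyl chain and one hydrogen. The step drawn here, read from left to right, is an alpha',beta elimination of a free ammonium ylide over five centres, the ylide carbon taking the beta hydrogen, giving an alkene and a tertiary amine. The reactant `CCC[CH-:2][N+:8](C)(C)[CH2:3][CH3:5]` is neutral overall, an ammonium ylide with its two opposite charges on adjacent atoms. H5 sits on C5, the methyl end of the ethyl group. H5 passes from C5 to C2: H5-C5 breaks and H5-C2 forms. C3-N8 breaks as well, and C5-C3 rises to a double bond. One product is `[CH2:3]=[CH2:5]`, ethene, whose two carbons are C3 and C5. The other is `CCC[CH2:2][N:8](C)C`, an uncharged amine in which N8 bears the two methyl groups and C2, now a methylene carrying the propyl chain.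

All barriers rest on electronic energies from B3LYP-D3(BJ)/def2-SVP; nothing was optimised in a solvent model: the gas-phase geometries are kept, and the energy in such a model is computed on them as they are; as its zero a barrier has the reactant at its lowest located minimum. In the gas phase this step's barrier is 5.5 kcal/mol; in a conductor-like polarizable continuum model of acetonitrile it is 11.6 kcal/mol, and the shift is +6.1 kcal/mol. Looking at all 35 counted steps of this class, the median of the shifts is +6.3 kcal/mol, and +4.5 kcal/mol to +7.9 kcal/mol is the span of eight in ten; this step belongs to those counted and lies within that span. If a further step of this class is in question, the barrier in the gas phase plus 6.3 kcal/mol serves as the estimate of the one in the conductor-like model of acetonitrile; that estimate has a margin of 1.8 kcal/mol, the span's greatest distance from the median; what the margin covers is the shift's spread among the counted steps, not a model's error. With this step's own numbers the rule reads 5.5 kcal/mol plus 6.3 kcal/mol, or 11.8 kcal/mol; in the conductor-like model of acetonitrile the calculation finds 11.6 kcal/mol, and that leaves 0.2 kcal/mol, inside the margin; with nothing added the gap would be 6.1 kcal/mol. This step's gas-phase barrier is better taken from ωB97M-V/def2-TZVP, which on the same geometries gives 14.3 kcal/mol.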